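How high is the barrier of this step, and how far does that number differ from one level of theory to another?

Let us begin with the drawing: `c1cc([C:2](CCC/[CH:7]=[CH:3]/[CH:9]=[CH2:4])=[CH2:1])co1>>c1cc([C@@:2]23CCC[C@H:7]2[CH:3]=[CH:9][CH2:4][CH2:1]3)co1`. C2 carries the furan ring, a chain of three methylene groups, and a double bond to C1, a bare methylene end. The chain ends at C7, which opens the diene: double bonds join C7 to C3 and C9 to C4, and C4 is again a bare methylene end. Two new bonds form, C4-C1 and C7-C2. C9-C3 rises to a double bond, while C4-C9, C3-C7 and C1-C2 each drop to a single bond. The product as drawn holds a six-membered ring fused to a five-membered ring.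

The step drawn here, read from left to right, is an intramolecular Diels-Alder reaction.

The saddle point and the minima on both sides were optimised at B3LYP-D3(BJ)/def2-SVP, and every other level here is a single point on those geometries. So what does each level give for the barrier, and what for the reaction energy? The level is B3LYP-D3(BJ)/def2-SVP in the gas phase and the energies are given in electronic energy, unless something else is named; a barrier is counted from the reactant at its lowest located minimum.

The geometry's own level comes to a 23.9 kcal/mol barrier in electronic energy above the reactant at its lowest located minimum at B3LYP-D3(BJ)/def2-SVP in the gas phase. Now take one functional through three basis sets. The calculation opens that series with a 26.1 kcal/mol barrier in electronic energy above the reactant at its lowest located minimum at M06-2X/6-31G(d)//B3LYP-D3(BJ)/def2-SVP in the gas phase. The second basis set brings a 27.0 kcal/mol barrier in electronic energy above the reactant at its lowest located minimum at M06-2X/6-311+G(d,p)//B3LYP-D3(BJ)/def2-SVP in the gas phase. The third brings a 28.4 kcal/mol barrier in electronic energy above the reactant at its lowest located minimum at M06-2X/def2-TZVP//B3LYP-D3(BJ)/def2-SVP in the gas phase. Two other functionals come next. One of them yields a 30.6 kcal/mol barrier in electronic energy above the reactant at its lowest located minimum at ωB97X-D/def2-TZVP//B3LYP-D3(BJ)/def2-SVP in the gas phase. The other yields a 28.8 kcal/mol barrier in electronic energy above the reactant at its lowest located minimum at ωB97M-V/def2-TZVP//B3LYP-D3(BJ)/def2-SVP in the gas phase.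

Now the two ends of the step, in the same order. The geometry's own level has a reaction energy of -25.8 kcal/mol in electronic energy between the separate, relaxed molecules of the two sides at B3LYP-D3(BJ)/def2-SVP in the gas phase. The series over basis sets starts with a reaction energy of -32.4 kcal/mol in electronic energy between the separate, relaxed molecules of the two sides at M06-2X/6-31G(d)//B3LYP-D3(BJ)/def2-SVP in the gas phase. Its second entry is a reaction energy of -28.9 kcal/mol in electronic energy between the separate, relaxed molecules of the two sides at M06-2X/6-311+G(d,p)//B3LYP-D3(BJ)/def2-SVP in the gas phase. Its third entry is a reaction energy of -26.6 kcal/mol in electronic energy between the separate, relaxed molecules of the two sides at M06-2X/def2-TZVP//B3LYP-D3(BJ)/def2-SVP in the gas phase. The remaining two functionals have a reaction energy of -28.6 kcal/mol in electronic energy between the separate, relaxed molecules of the two sides at ωB97X-D/def2-TZVP//B3LYP-D3(BJ)/def2-SVP in the gas phase and a reaction energy of -30.5 kcal/mol in electronic energy between the separate, relaxed molecules of the two sides at ωB97M-V/def2-TZVP//B3LYP-D3(BJ)/def2-SVP in the gas phase.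

How large is each shift in the barrier against the geometry's own level? Take the levels once again in the same order. For the opening basis set, in electronic energy in the gas phase, the change from B3LYP-D3(BJ)/def2-SVP to M06-2X/6-31G(d)//B3LYP-D3(BJ)/def2-SVP raises the barrier, counted from the reactant at its lowest located minimum, by 2.2 kcal/mol. For the second, in electronic energy in the gas phase, the change from B3LYP-D3(BJ)/def2-SVP to M06-2X/6-311+G(d,p)//B3LYP-D3(BJ)/def2-SVP raises the barrier, counted from the reactant at its lowest located minimum, by 3.1 kcal/mol. For the third, in electronic energy in the gas phase, the change from B3LYP-D3(BJ)/def2-SVP to M06-2X/def2-TZVP//B3LYP-D3(BJ)/def2-SVP raises the barrier, counted from the reactant at its lowest located minimum, by 4.5 kcal/mol. Then come the other two functionals. With the one, in electronic energy in the gas phase, the change from B3LYP-D3(BJ)/def2-SVP to ωB97X-D/def2-TZVP//B3LYP-D3(BJ)/def2-SVP raises the barrier, counted from the reactant at its lowest located minimum, by 6.7 kcal/mol. With the other, in electronic energy in the gas phase, the change from B3LYP-D3(BJ)/def2-SVP to ωB97M-V/def2-TZVP//B3LYP-D3(BJ)/def2-SVP raises the barrier, counted from the reactant at its lowest located minimum, by 4.9 kcal/mol.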